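Both paths start from the same two molecules, `CC(C)(C(F)(F)F)[C:7]#[CH:8]` and `C[S:3][OH:1]`. In the first, C7 carries the carbon that bears two methyl groups and the trifluoromethyl group, and C8 at the end of the triple bond carries a hydrogen. In the second, S3 carries a methyl group and is joined to O1, and O1 holds H1. The paths share one bond that breaks, O1-H1, and they share the kinds of bond that form: one from sulfur to carbon and one from H1 to carbon. In each product, C7-C8 drops to a double bond and O1 stays on sulfur, with O1-S3 rising to a double bond.

The fork lies in which carbon takes which atom. One path joins S3 to C8 and H1 to C7, as drawn in `CC(C)(C(F)(F)F)[C:7]#[CH:8].C[S:3][OH:1]>>CC(C)(C(F)(F)F)/[CH:7]=[CH:8]/[S@:3](C)=[O:1]`, and gives `C[S@:3](=[O:1])/[CH:8]=[CH:7]/C(C)(C)C(F)(F)F`. The other joins S3 to C7 and H1 to C8, as drawn in `CC(C)(C(F)(F)F)[C:7]#[CH:8].C[S:3][OH:1]>>CC(C)(C(F)(F)F)[C:7](=[CH2:8])[S@@:3](C)=[O:1]`, and gives `C=C([S@@](C)=O)C(C)(C)C(F)(F)F`.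

On the progress of these bonds, by bond order is meant the Wiberg bond order in the IAO basis, at B3LYP-D3(BJ)/def2-SVP. Three questions are open. Where do the changing bonds stand at each transition state? How high is each barrier? Does the calculation separate the two paths?

Take the path that brings S3 to C8. In the calculation, its saddle point has lengths of 1.50 Å for C7-H1 and 2.33 Å for C8-S3 and 1.13 Å for O1-H1 at the transition state of the sulfur at less substituted carbon path. Now the path that brings S3 to C7, where the same atoms meet the opposite ends of the triple bond. The optimised structure here shows lengths of 1.45 Å for C8-H1 and 2.39 Å for C7-S3 and 1.15 Å for O1-H1 at the transition state of the sulfur at more substituted carbon path.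

These two structures can now be placed on one energy scale. For the energies, the level is ωB97M-V/def2-TZVP//B3LYP-D3(BJ)/def2-SVP in the gas phase, the energies are given in electronic energy and a barrier is counted from the separated molecules, unless something else is named. Set side by side, the barrier in electronic energy above the separated molecules at ωB97M-V/def2-TZVP//B3LYP-D3(BJ)/def2-SVP in the gas phase on the sulfur at more substituted carbon path, 13.1 kcal/mol, and that on the sulfur at less substituted carbon path, 12.8 kcal/mol, are about the same. As a gap, the barrier in electronic energy above the separated molecules at ωB97M-V/def2-TZVP//B3LYP-D3(BJ)/def2-SVP in the gas phase of the sulfur at less substituted carbon path and that of the sulfur at more substituted carbon path lie 0.3 kcal/mol apart, which counts as about the same. On this gap, the sulfur at less substituted carbon path and the sulfur at more substituted carbon path lie too close to name a winner.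

What, then, sets the two transition states apart? Where the structures are concerned, the two paths are about the same in the O1-H1 distance and the mean share of their change in bond order that the three forming and breaking bonds have made, all at the transition state. Each structure holds H1 between O1 and a carbon atom. How far has the breaking bond come beside the forming bond to that hydrogen? In the calculation, at the transition state of the sulfur at less substituted carbon path, O1-H1 and C7-H1 are about equally far along, and at the transition state of the sulfur at more substituted carbon path, O1-H1 and C8-H1 are about equally far along.

How evenly do the three bonds change in each path? The calculation assigns a synchronicity of 0.88 at the transition state of the sulfur at less substituted carbon path, beside a synchronicity of 0.93 at the transition state of the sulfur at more substituted carbon path. And where on the path do the saddle points stand? Here the transition state is early in both paths.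

The two products differ in the carbon that bears sulfur. For these two molecules, the reaction energy in electronic energy between the separate, relaxed molecules of the two sides at ωB97M-V/def2-TZVP//B3LYP-D3(BJ)/def2-SVP in the gas phase on the sulfur at more substituted carbon path, -27.8 kcal/mol, is higher than that on the sulfur at less substituted carbon path, -32.0 kcal/mol.

A second reading of the two barriers stands beside the first: the barrier in electronic energy above the separated molecules at B3LYP-D3(BJ)/def2-SVP in the gas phase on the sulfur at more substituted carbon path, 6.9 kcal/mol, and that on the sulfur at less substituted carbon path, 7.3 kcal/mol, are about the same.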